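Looking at `FC(F)(F)/[CH:5]=[CH:4]/CCC/[CH:7]=[CH:2]/[C:1](F)=[CH2:3]>>FC(F)(F)[C@@H:5]1[CH2:3][C:1](F)=[CH:2][C@@H:7]2CCC[C@H:4]21`, how high is the barrier, and what does the transition state look like?

On first seeing these structures, the forecaster thought of C3, C1, C2 and C7 as a diene and of the double bond between C4 and C5 as its partner. The step drawn here, read from left to right, is an intramolecular Diels-Alder reaction.

Let us read the drawing together before anything else. A fluorine sits on C1, and the trifluoromethyl group sits on C5. Three methylene groups link C7 to C4. Two bonds form, C3-C5 and C7-C4. C1-C2 rises to a double bond, while C3-C1, C2-C7 and C5-C4 each drop to a single bond. The product holds a five-membered ring fused to a six-membered ring. The path you are asking about has a trans ring fusion at its saddle point.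

Now take the two new bonds, one end at a time, as the forecaster did. The forecaster reasoned that the fluorine on C1 would enrich C3 by lone-pair donation. It reasoned that C3 would then be the more nucleophilic diene carbon. The forecaster thought that the trifluoromethyl group would make C4 the more electrophilic centre. The forecaster judged the pairing mismatched because C3 would have to bond to C5. It expected C5 to be the less receptive carbon. The forecaster concluded that C7-C4 should be the shorter bond at the transition state and that C3-C5 should be the longer one.

The height of the barrier came from separate considerations. The forecaster reasoned that the double bond between C4 and C5 was not strongly activated. The forecaster assumed that the open-chain diene would have to adopt the s-cis conformation. It expected the trans ring fusion to add to the climb as well. As for the position of the saddle point along the path, the forecaster concluded that the transition state would be central.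

Keep those thoughts in mind, and let us turn to the calculation, beginning with the energies. You need one convention to read them. Unless the sentence names something else, read every energy as electronic energy at ωB97M-V/def2-TZVP on geometries from B3LYP-D3(BJ)/def2-SVP in the gas phase and every barrier as measured from the reactant at its lowest located minimum.

You may ask first whether the surrounding medium moves the barrier. At B3LYP-D3(BJ)/def2-SVP, in electronic energy, the SMD (solvation model based on density) continuum model of toluene in place of the gas phase moves the barrier, counted from the reactant at its lowest located minimum, by 0.1 kcal/mol: the two values count as about the same. At B3LYP-D3(BJ)/def2-SVP, in electronic energy, the SMD (solvation model based on density) continuum model of acetonitrile in place of the gas phase moves the barrier, counted from the reactant at its lowest located minimum, by 0.6 kcal/mol: the two values count as about the same.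

Now for the height itself, method by method: on the geometries optimised at B3LYP-D3(BJ)/def2-SVP, the saddle point's and those of the minima on both sides, the barrier in electronic energy above the reactant at its lowest located minimum in the gas phase comes to 23.1 kcal/mol at B3LYP-D3(BJ)/def2-SVP, 20.8 kcal/mol at PBE0-D3(BJ)/def2-SVP, 26.6 kcal/mol at ωB97X-D/def2-SVP, 30.3 kcal/mol at ωB97X-D/def2-TZVP and 28.2 kcal/mol at ωB97M-V/def2-TZVP. The blind forecast of 29.0 kcal/mol for the barrier in electronic energy above the reactant at its lowest located minimum at ωB97M-V/def2-TZVP//B3LYP-D3(BJ)/def2-SVP in the gas phase came out 0.8 kcal/mol too high, which counts as a hit.

The other energy you will want is that of the whole step, and for it the calculation gives a -38.0 kcal/mol reaction energy in electronic energy between the reactant and the product, each at its lowest located minimum at ωB97M-V/def2-TZVP//B3LYP-D3(BJ)/def2-SVP in the gas phase.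

Next we go to the geometry of the saddle point, one new bond at a time. The optimised structure has C3-C5 at 2.30 Å at the transition state. The forecast of 2.35 Å for C3-C5 came out 0.05 Å too long, which counts as a hit. Follow this bond onward along the path and you reach C3-C5 at 1.54 Å at the product end of the path.

Then look at the bond that closes the five-membered ring. Here the saddle point has C7-C4 at 2.19 Å at the transition state. The forecast of 2.15 Å for C7-C4 came out 0.04 Å too short, which counts as a hit. The path ends with C7-C4 at 1.53 Å at the product end of the path. Setting the two side by side at the saddle point, C3-C5 at the transition state, 2.30 Å, is longer than C7-C4, 2.19 Å.

Lengths are one way to follow the bonds, and bond orders are another. By bond order is meant the Wiberg bond order in the IAO basis, by charge the IAO charge, at B3LYP-D3(BJ)/def2-SVP. In those terms the saddle point carries a bond order of 0.34 for C3-C5 at the transition state and a bond order of 0.36 for C7-C4. The bonds already present in the reactant have their say too, with a bond order of 1.34 for C1-C2 and a bond order of 1.47 for C3-C1. Alongside those stand a bond order of 1.47 for C2-C7 and a bond order of 1.48 for C5-C4.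

Counted as a share of the whole journey, C3-C5 has covered 35% of the way to its product bond order, and C7-C4 has covered 36% of the way to its product bond order. On average the two forming bonds stand at 36% of their change in bond order. C7-C4 and C3-C5 are about equally far along at the transition state. Along the path the bonds change in one stage.

That leaves the place of the saddle point on the path. The blind forecast that the transition state would be central does not hold: the transition state is early.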